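`C[C@@H:7]1[O:9][C:1](=O)[CH2:3][CH:6]=[C:5]1Oc1ccccc1`

A phenoxy group on C5, a methyl group on C7 and a carbonyl oxygen on C1 are the groups that sit on the reacting atoms of `C[C@@H:7]1[O:9][C:1](=O)[CH2:3][CH:6]=[C:5]1Oc1ccccc1>>C/[CH:7]=[C:5](\Oc1ccccc1)[CH:6]=[CH2:3].O=[C:1]=[O:9]`. As drawn, from left to right, this step is a retro-hetero-Diels-Alder loss of carbon dioxide from a 3,6-dihydro-2-pyranone to a diene. The reactant `C[C@@H:7]1[O:9][C:1](=O)[CH2:3][CH:6]=[C:5]1Oc1ccccc1` is a six-membered ring made of C1, C3, C6, C5, C7 and O9, with O9 as its one ring oxygen. C1 is the carbonyl carbon of a cyclic ester, bonded to O9 on one side and to the methylene carbon C3 on the other. C6 carries one hydrogen and is double-bonded to C5. C7 carries one hydrogen besides its methyl group, is bonded to O9 and C5, and is drawn as a stereocentre. Two bonds of the ring break, C3-C1 and C7-O9, and no new pair of atoms is joined. C3-C6 rises to a double bond, and C5-C7 rises to a double bond. C6-C5 drops to a single bond. O9-C1 rises to a double bond. The product side holds two separate molecules and no ring from the reactant except the phenyl ring. One is the diene `[CH2:3]=[CH:6]/[C:5](=[CH:7]/C)Oc1ccccc1`, a chain of four carbons running C3, C6, C5, C7, in which C3 is a methylene end. The drawing gives its C5-C7 double bond a fixed geometry, with the methyl group and the phenoxy group on the same side. The other is carbon dioxide `O=[C:1]=[O:9]`, built from C1, O9 and the carbonyl oxygen. Both levels are run on one set of geometries, from B3LYP-D3(BJ)/def2-SVP; by reaction energy is meant the difference between the separate, relaxed molecules of the two sides; all energies are electronic energies in the gas phase. For this step the calculation gives a reaction energy of -2.3 kcal/mol at B3LYP/def2-SVP and of 1.7 kcal/mol at B3LYP-D3(BJ)/def2-SVP; that is a shift of +4.0 kcal/mol; the two levels give the reaction energy opposite signs. Among the 492 steps counted for this class, the median shift is +4.3 kcal/mol and eight of ten fall between +3.6 kcal/mol and +5.9 kcal/mol; among those counted, this step lies inside that span. For a further step of this class, the class's rule gives its reaction energy at B3LYP-D3(BJ)/def2-SVP as the one at B3LYP/def2-SVP plus 4.3 kcal/mol, allowing 1.6 kcal/mol, that span's farthest reach from its median; such a margin covers the move from one level to the other and says nothing of the error left at the second. Worked on this step, -2.3 kcal/mol plus 4.3 kcal/mol makes 2.0 kcal/mol; the value computed at B3LYP-D3(BJ)/def2-SVP is 1.7 kcal/mol, a gap of 0.3 kcal/mol, inside the margin.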